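A: The forecaster thought of charge on seeing `[Br:4][CH2:8]CCC[N:1](C(C)(C)C)[C@H](COc1c2OC(C)(C)Cc2c(c(c1Br)Br)Br)O>>[C@@H](COc1c(c(Br)c(Br)c2c1OC(C2)(C)C)Br)(O)[N+:1]1(C(C)(C)C)[CH2:8]CCC1.[Br-:4]`.

B: What class of step is that, as drawn?

A: As drawn, the step is a displacement of bromide by an amine of the same chain, which closes a ring.

B: And the thought about charge?

A: The forecaster reasoned that a neutral molecule would become a separated cation and anion, so the transition state should be strongly polar and fairly late.

B: What would ease the climb?

A: The forecaster judged that a five-membered ring should be cheap to close, with few rotors frozen. The forecaster thought a nitrogen bearing three alkyl groups would be electron-rich, and that the large framework could absorb some positive charge. The neighbouring hydroxyl group was thought to be able to help the departing bromide.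

B: And what would oppose it?

A: The tert-butyl group and the branched carbinol carbon should hinder the nitrogen. The forecaster reasoned that the short tether would also bend the attack away from a straight line. The forecaster concluded that these effects would balance out at one estimate of the barrier.

B: Did it commit on the two lengths?

A: It expected C8-Br4 to be stretched well past its normal value by substantial ionisation. It thought that hindrance at N1 would hold N1-C8 somewhat longer than a finished ammonium bond.

B: What stands behind the numbers we can set against that?

A: Both energies and geometries were taken from OrbMol v2 (a neural network potential). Numbers mean gas-phase free energy (low modes after Grimme, 298 K, 1 atm), measured from the minimum on the reactant side, where nothing else is named.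

B: How high is the step?

A: The calculation arrives at a barrier that comes to 26.7 kcal/mol. The blind guess of 25.0 kcal/mol for the barrier lies 1.7 kcal/mol under the calculated value. The path was followed from one initial conformer.

B: And the other side of the step?

A: Next comes a reaction energy of 9.3 kcal/mol from start to end of the path, the products staying together as an ion pair.

B: How far have the two bonds changed at the transition state?

A: Wiberg bond orders are those of GFN2-xTB. The computed saddle point has N1-C8 with a bond order of 0.35 at the transition state and C8-Br4 with a bond order of 0.52.

B: Now the bond to bromine in ångström.

A: The optimised structures have a C8-Br4 separation of 1.96 Å at the path's start and C8-Br4 measuring 2.54 Å at the saddle point. The forecast of 2.55 Å for C8-Br4 is 0.01 Å longer than the calculated value.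

B: And the bond to nitrogen?

A: The computed structures show an N1-C8 length of 1.53 Å in the path's last minimum and N1-C8 measuring 2.06 Å at the saddle. The guess of 2.05 Å for N1-C8 is 0.01 Å shorter than the calculated value. The potential was trained to match ωB97M-V with def2-TZVPD. The reaction energy is uphill only because nothing solvates the ions in the gas phase: in a polar solvent such a ring closure runs downhill, to the ammonium salt.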